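For the step taken up here, how far have the forming and breaking bonds come at the saddle point, and where does that place the step within its class and beside other classes?

The reactant `COC/[CH:9]=[CH:7]/[CH2:6][O:8][C:4]#[N:3]` has a methoxymethyl group on C9, one carbon of the double bond C7-C9, which is drawn trans. C9 and C7 each bear one hydrogen. C7 is also joined to the methylene carbon C6, which carries two hydrogens and the oxygen O8. O8 is joined to C4, the carbon of the cyano group, and N3 stands at the end of the triple bond N3-C4. The product `COC[C@H:9]([CH:7]=[CH2:6])[N:3]=[C:4]=[O:8]` has a stereocentre at C9, drawn with one configuration. That carbon bears one hydrogen, the methoxymethyl group, a vinyl group made up of C7 and C6, and the nitrogen N3 of an isocyanate group.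

The step drawn here, read from left to right, is a [3,3]-sigmatropic rearrangement of an allylic cyanate or thiocyanate to an isocyanate or isothiocyanate.

Read from the two structures, one bond forms and one breaks. The new bond N3-C9 joins the nitrogen of the cyano group to the carbon holding the methoxymethyl group. O8-C6 breaks, so the oxygen parts from the methylene carbon. Four other bonds change their order in the same step. C4-O8 rises to a double bond, and C6-C7 rises to a double bond. N3-C4 goes from a triple to a double bond, and C7-C9 drops to a single bond. The chain C6, C7, C9 is attached through C6 to O8 in the reactant and through C9 to N3 in the product. The unit O8, C4, N3 thus changes its point of attachment at both of its ends. These six atoms are the reacting atoms, and at the saddle point they form a ring of six atoms. Every bond of the methoxymethyl group stays as drawn from reactant to product, and that group stays on C9.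

How far a bond has come means the share that it has made of its change in Wiberg bond order between the path's two ends; energies are electronic, at B3LYP-D3(BJ)/def2-SVP, in the gas phase, counted from the minimum at the reactant end of the path. 14.6 kcal/mol up to the saddle point, -28.0 kcal/mol from end to end of the path. At the saddle point N3-C9 measures 2.48 Å (bond order 0.16) and O8-C6 measures 2.04 Å (bond order 0.33). The 162 steps of its class, computed alike, have a median of 38% for how far the two forming and breaking bonds have come at the saddle point, and eight of ten lie between 34% and 41%; here it is 39% on the mean: this step lies inside that span. Cut in two at their median reaction energy, -29.8 kcal/mol, these steps part so: the more downhill half has its saddle points at a median of 36%, the other half at 40%: in this class the bonds have come less far at the saddle points of the more downhill steps; this step is of the less downhill half. Its class beside two others computed alike, in the order of their median reaction energies; each gives that median and the median of how far the bonds have come at the saddle points: 3,848 steps of the kind a Diels-Alder reaction: -34.9 kcal/mol, 35%; this step's own class, 162 steps: -29.8 kcal/mol, 38%; 152 steps of the kind a [1,5]-sigmatropic shift of a silyl group around a cyclopentadiene ring: +1.4 kcal/mol, 51%. In this step's class the bonds have come within 4 points of the class's median in eight of ten or more of the steps: so much to allow for on a next step of the class; less far the more downhill that next step is.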